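Which bonds have to be made and broken in `C[C@:8]12C[C@H](C(F)(F)F)[C@H:9]([N:1]=[N:6]1)[N:2]=[N:3]2>>C[C:8]1=[N:6][N:1]=[CH:9][C@@H](C(F)(F)F)C1.[N:2]#[N:3]`?

As drawn, from left to right, this step is a retro-Diels-Alder loss of dinitrogen from the bicyclic adduct of an azine and an alkene.

Two bonds break, C8-N3 and N2-C9. No pair of atoms that starts apart ends up bonded.

What is the reactant? It is a bicycle with C8 and C9 as bridgeheads. Three bridges of two atoms each join them: N6 and N1, linked by a double bond; N3 and N2, also linked by a double bond; and a two-carbon bridge, made of a methylene group on C8 and a carbon bearing a trifluoromethyl group on C9.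

What sits at the reacting atoms? C8 bears a methyl group and the methylene carbon, beside its nitrogens N6 and N3. C9 bears a hydrogen and the carbon with the trifluoromethyl group, beside N1 and N2.

What is new in the products? N2 and N3 depart as dinitrogen, and N3-N2 rises to a triple bond. A six-membered ring remains, in which C8-N6 rises to a double bond, C9-N1 rises to a double bond, and N1-N6 drops to a single bond. C8 now bears its methyl group on a double-bonded carbon, and C9 its hydrogen.

Electronic energies in the gas phase, barriers from the reactant at its lowest located minimum; both levels on geometries from B3LYP-D3(BJ)/def2-SVP.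

The barrier of this step: 9.3 kcal/mol at B3LYP-D3(BJ)/def2-SVP; 7.8 kcal/mol at B3LYP-D3(BJ)/def2-TZVP; the move, -1.5 kcal/mol.

The class's own record, 376 steps computed alike: a median move of -1.3 kcal/mol, eight of ten from -1.5 kcal/mol to -1.1 kcal/mol: this step lies at the lower edge of that span.

What carries over to a next step computed alike is the barrier at B3LYP-D3(BJ)/def2-SVP plus the class's median, with an allowance of 0.2 kcal/mol, as an estimate of the barrier at B3LYP-D3(BJ)/def2-TZVP: in the class itself that held for eight of ten or more of the steps.

This step's own barriers, 9.3 kcal/mol at B3LYP-D3(BJ)/def2-SVP and 7.8 kcal/mol at B3LYP-D3(BJ)/def2-TZVP, differ by 1.5 kcal/mol; once the median is added the distance is 0.2 kcal/mol (the sum: 8.0 kcal/mol): within the allowance.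

This step belongs to the 376 steps counted.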